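`COC(=O)C[N:4]=[N+:2]=[N-:1].CO[C:7](C)=[CH2:6]`

Start with the azide. Its three nitrogens run in a chain N4, N2, N1, with the formal positive charge on the middle atom N2 and the formal negative charge on the terminal atom N1. N4 carries a methylene group, and that methylene group carries the methyl ester group, so the ester stands one carbon away from the nitrogen chain. The alkene brings two reacting carbons. C6 is a methylene end with two hydrogens. C7 carries a methyl group and a methoxy group, so both substituents of the double bond sit on the one carbon.

Drawn in full, the step is `COC(=O)C[N:4]=[N+:2]=[N-:1].CO[C:7](C)=[CH2:6]>>COC(=O)C[N:4]1[N:2]=[N:1][C@@:7](C)(OC)[CH2:6]1`.

The step drawn here, read from left to right, is a 1,3-dipolar cycloaddition of an azide to an alkene.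

Now set the two sides against each other. Two bonds form, N4-C6 and N1-C7, and each joins an end of the nitrogen chain to a carbon of the alkene: N4 goes to the methylene end C6, and N1 goes to C7, the carbon with the two substituents. The product as drawn holds a five-membered ring whose members in turn are N4, N2, N1, C7 and C6. N4-N2 drops to a single bond, and C6-C7 drops to a single bond. The formal charges on N2 and N1 are gone from the drawing of the product. C7 is now a stereocentre bearing the methyl group, the methoxy group, N1 and C6, and the side chain with the ester stays on N4, now a ring atom.

Now for the path itself, from the reactant end. Energies are given in electronic energy at B3LYP-D3(BJ)/def2-SVP in the gas phase and a barrier is counted from the complex of the two partners, unless something else is named. The charges are IAO charges and the bond orders are of Wiberg's kind, in the IAO basis. In the calculation, the pairs to watch are N4 with C6 and N1 with C7: once 27% of the stretch of the path in which the bonds change lies behind, the electronic energy at B3LYP-D3(BJ)/def2-SVP in the gas phase has come to 21.0 kcal/mol above the complex of the two partners; N4-C6 measures 2.27 Å (bond order 0.20), N1-C7 measures 2.32 Å (0.18).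

How high does the energy go? The calculation gives a barrier of 23.1 kcal/mol in electronic energy above the complex of the two partners at B3LYP-D3(BJ)/def2-SVP in the gas phase. Beside it stands a barrier of 28.7 kcal/mol in electronic energy above the complex of the two partners at ωB97M-V/def2-TZVP//B3LYP-D3(BJ)/def2-SVP in the gas phase.

Where does the transition state lie along the stretch? 41% of the stretch of the path in which the bonds change lies before the transition state.

And how far have the forming bonds come there? Early or late is judged here by the bond orders: on average the two forming bonds have come 35% of their way at the transition state (early under 40%, late over 60%), which makes it early; the place on the way, in per cent of the stretch, is a second measure. The path runs in one stage.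

Then the eye goes back to N4-C6 and N1-C7: once 99% of the stretch of the path in which the bonds change lies behind, the electronic energy at B3LYP-D3(BJ)/def2-SVP in the gas phase has come to 12.6 kcal/mol below the complex of the two partners; N4-C6 measures 1.54 Å (bond order 0.94), N1-C7 measures 1.60 Å (0.87).

From the point at 99% of that stretch the energy has 10.0 kcal/mol yet to fall to the minimum at the product end of the path. For the step as drawn, the two ends stand apart by a -22.6 kcal/mol reaction energy in electronic energy between the minima at the two ends of the path at B3LYP-D3(BJ)/def2-SVP in the gas phase.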